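What sits on the atoms that react? The drawing says that much before any calculation: `CC1(C)CC(=O)[N-:5]/[N+:1]1=[CH:2]/C.C[N:7]=[CH2:8]>>CC1(C)CC(=O)[N:5]2[N:1]1[C@H:2](C)[N:7](C)[CH2:8]2`. The left-hand molecule is a five-membered ring. In it N1 carries the formal positive charge and is doubly bonded to C2, which bears a methyl group and a hydrogen. N1 is also bonded to the ring carbon with two methyl groups. N5 carries the formal negative charge and stands next to the carbonyl carbon. In the partner, N7 bears a methyl group and C8 bears two hydrogens.

As drawn, from left to right, this step is a 1,3-dipolar cycloaddition of an azomethine imine to an imine.

Two bonds form as drawn: C2-N7 forms, and N5-C8 forms. C2-N1 drops to a single bond, and N7-C8 drops to a single bond. The product holds two five-membered rings that share one bond.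

How high is the pass between these two ends, and what has to be known before that question has an answer? Which kind of energy is meant, and counted from where? One convention has to stand before anything is quoted: unless something else is named, barriers are counted from the separated molecules and given in electronic energy, in the gas phase, at ωB97M-V/def2-TZVP//B3LYP-D3(BJ)/def2-SVP. On that convention the saddle point, of the exo shape, has a barrier of 6.4 kcal/mol at ωB97M-V/def2-TZVP//B3LYP-D3(BJ)/def2-SVP in the gas phase, in electronic energy, above the separated molecules.

Does that figure stand once the zero-point energy of the vibrations enters? The calculation assigns this saddle point a barrier of 8.6 kcal/mol at ωB97M-V/def2-TZVP//B3LYP-D3(BJ)/def2-SVP in the gas phase, in electronic energy with zero-point energy, above the separated molecules. And with the thermal terms of enthalpy, what remains? Here the step shows a barrier of 7.7 kcal/mol at ωB97M-V/def2-TZVP//B3LYP-D3(BJ)/def2-SVP in the gas phase, in enthalpy, above the separated molecules.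

What then of free energy, quoted for a fixed pressure? The figure becomes a barrier of 21.6 kcal/mol at ωB97M-V/def2-TZVP//B3LYP-D3(BJ)/def2-SVP in the gas phase, in free energy (harmonic, 1 atm), above the separated molecules. Harmonic vibrations enter that figure, so what of the low modes? Their separate treatment leads to a barrier of 21.7 kcal/mol at ωB97M-V/def2-TZVP//B3LYP-D3(BJ)/def2-SVP in the gas phase, in free energy (low modes after Grimme, 1 atm), above the separated molecules.

One question remains open, and it concerns the reference state. The standard state of a free energy for dissolved species is the reference concentration at which each molecule is counted, a molarity in place of a pressure. Harmonic vibrations on that reference yield a barrier of 19.8 kcal/mol at ωB97M-V/def2-TZVP//B3LYP-D3(BJ)/def2-SVP in the gas phase, in free energy (harmonic, 1 M), above the separated molecules. The low-mode treatment on that reference yields a barrier of 19.8 kcal/mol at ωB97M-V/def2-TZVP//B3LYP-D3(BJ)/def2-SVP in the gas phase, in free energy (low modes after Grimme, 1 M), above the separated molecules.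

Where does the step lead? The step has a -29.2 kcal/mol reaction energy at ωB97M-V/def2-TZVP//B3LYP-D3(BJ)/def2-SVP in the gas phase, in electronic energy, between the minima at the two ends of the path. The calculation also finds a -24.6 kcal/mol reaction energy at B3LYP-D3(BJ)/def2-SVP in the gas phase, in electronic energy, between the minima at the two ends of the path.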